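`O=C1CC[N+:8](=[CH2:6])[N-:2]1.CC(=O)O[CH:5]=[CH2:1]>>CC(=O)O[C@H:5]1[CH2:6][N:8]2CCC(=O)[N:2]2[CH2:1]1`

`O=C1CC[N+:8](=[CH2:6])[N-:2]1.C1CC1[CH:5]=[CH2:1]>>O=C1CC[N:8]2[CH2:6][C@H:5](C3CC3)[CH2:1][N:2]12`

Read from left to right, both reactions drawn here are of one class: each is a 1,3-dipolar cycloaddition of an azomethine imine to an alkene.

The single change between the two structures is the group on C5: an acetoxy group, bound through its ester oxygen, in the acetoxy member, and a cyclopropyl group, bound through a ring carbon, in the cyclopropyl member. Everything else in the drawings is common to both. The azomethine imine is a five-membered ring made of N2, N8, two methylene carbons and a carbonyl carbon. N2 stands next to that carbonyl carbon and carries a formal negative charge; N8 carries a formal positive charge and a double bond to the exocyclic methylene carbon C6. The alkene partner has a double bond between C5 and its terminal methylene carbon C1. Two bonds form: C6-C5 and N2-C1. None is drawn as breaking. C6-N8 drops to a single bond, and C5-C1 drops to a single bond. The changed group stands on a reacting atom: C5 is one end of the new C6-C5 bond. Each product is a neutral bicyclic molecule of two five-membered rings sharing the nitrogen-nitrogen bond, and it keeps the changed group, intact, on C5.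

The numbers compared are barriers at B3LYP-D3(BJ)/def2-SVP in the gas phase; no structure is optimised anew for the other kind of energy: geometries and harmonic frequencies are those of B3LYP-D3(BJ)/def2-SVP; both members' barriers are counted from the separated molecules; no lower barrier is named where the two lie within 1.0 kcal/mol; for the free energies every molecule counts as an ideal gas at 1 atm and 298.15 K; two freely moving molecules have become one body at the saddle point, which trades translation and rotation for vibration, and the free energy counts this trade where the electronic energy does not.

In electronic energy the barrier is 5.7 kcal/mol for the acetoxy member and 7.7 kcal/mol for the cyclopropyl member; between the two lies a gap of 2.0 kcal/mol, the acetoxy member being the lower.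

The acetoxy member comes to a barrier of 21.0 kcal/mol in free energy, the cyclopropyl member to one of 22.8 kcal/mol; between the two lies a gap of 1.8 kcal/mol, the acetoxy member being the lower.

The change from electronic energy to free energy moves the acetoxy member's barrier by +15.3 kcal/mol and the cyclopropyl member's by +15.1 kcal/mol; the cyclopropyl member's barrier less the acetoxy member's makes a gap of +2.0 kcal/mol before the change and of +1.8 kcal/mol after, a move of 0.2 kcal/mol.

Over 66 counted pairs, made of 96 reactions of this class, a barrier's move has a median size of 15.1 kcal/mol, a gap's move one of 0.5 kcal/mol, and eight of ten gaps move by no more than 1.0 kcal/mol; the order that is called in electronic energy, in 42 pairs, stands in free energy in 38, is turned round in none and is too close to call in 4; the count takes in this pair too.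

If a further pair of this class is in question, carry the gap over from electronic energy to free energy unchanged and allow 1.0 kcal/mol, which covers eight cases of ten; the barriers themselves move at least twice as far: 15.1 kcal/mol in the median against 0.5 kcal/mol; these numbers leave aside how near the harmonic treatment comes to the truth.

Here the gap moves by 0.2 kcal/mol, which is within the allowance of 1.0 kcal/mol; the order of the two holds, with the acetoxy member the lower in electronic energy as in free energy.

How often such an estimate holds was counted on some computed cases of the class; for further cases it may hold less often.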